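On the board we have the reaction as drawn: `C[C:5](C)=[N:9][CH:2]=[O:7].[H][H]>>C[CH:5](C)/[N:9]=[CH:2]\[OH:7]`. There are two molecules, and partner A is `[H][H]`, which bears Ha and Hb, and partner B is `C[C:5](C)=[N:9][CH:2]=[O:7]`, which bears C2, C5, O7 and N9. On the reactant side a carbon with two methyl groups is doubly bonded to nitrogen, and that nitrogen carries a formyl group; beside it stands dihydrogen. C5-Hb forms, O7-Ha forms, and Ha-Hb breaks, with the reacting atoms in a ring of six at the transition state. In the calculation, the reactant end of the path is one complex in which the two partners lie side by side.

In e, and in the order reactant end of the path, transition state, product end, the named atoms bear these IAO charges, at B3LYP-D3(BJ)/def2-SVP: Hb -0.04, -0.10, 0.07; Ha 0.02, 0.17, 0.35; O7 -0.42, -0.45, -0.47; C2 0.32, 0.27, 0.21; N9 -0.28, -0.36, -0.35; C5 0.23, 0.26, 0.03. Ha is the hydrogen of partner A that ends up on the formyl oxygen O7, in the hydroxyl group of the product, and on the way to the transition state Ha has become more positive by 0.15 e: the largest such shift among the named atoms. Of the whole shift in charge on the named atoms the larger part lies after the transition state.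

Again reactant end, transition state, product end of the path: the Wiberg orders (IAO basis, at B3LYP-D3(BJ)/def2-SVP) of the bonds that change: C5-Hb 0.00, 0.26, 0.92; O7-Ha 0.01, 0.29, 0.84; Ha-Hb 0.98, 0.57, 0.01; C2-O7 1.80, 1.47, 1.08; C2-N9 1.16, 1.45, 1.86; C5-N9 1.83, 1.43, 1.00. Over the bonds that form or break (C5-Hb, O7-Ha and Ha-Hb), and not over those that only change their order, the synchronicity at the transition state comes to 0.89; at 1 all of them would have gone through the same share of their change in bond order. Partner B is the chain from the carbon with the two methyl groups through nitrogen to the formyl oxygen, and partner A is only the Ha-Hb bond; to reach its shape at the transition state partner B needs 20.6 kcal/mol of electronic energy and partner A 6.4 kcal/mol at B3LYP-D3(BJ)/def2-SVP in the gas phase: the larger part of the distortion is partner B's. Across the ring, where the two hydrogens meet C5 and O7, we find an electronic interaction energy of -4.2 kcal/mol between the two distorted partners at the transition state at B3LYP-D3(BJ)/def2-SVP in the gas phase. Ha sits between its old neighbour Hb and its new neighbour O7. Reactant end of the path, transition state, product end: in that order, the sum of the Wiberg orders of the changing bonds that end at one atom: Ha (O7-Ha and Ha-Hb): 0.99, 0.86, 0.85, the transition state's neither the lowest nor the highest of the three by as much as 0.10. For the addition of dihydrogen across the ends of this chain, C5 and O7, the computed result is a 28.6 kcal/mol barrier in electronic energy above the separated molecules at ωB97M-V/def2-TZVP//B3LYP-D3(BJ)/def2-SVP in the gas phase.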